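On the left of `CCC[CH2:6][OH:8].COC[CH:4]=[O:5]>>CCC[CH:6]=[O:8].COC[CH2:4][OH:5]` a hydroxyl group and a propyl chain sit on C6 of the alcohol, and a methoxymethyl group sits on the carbonyl carbon C4 of the aldehyde.

As drawn, from left to right, this step is an uncatalysed transfer of two hydrogens from an alcohol to a carbonyl group.

The alcohol is straight-chain butanol and the aldehyde is methoxyacetaldehyde. In the butanol, C6 carries H6 and one further hydrogen, and O8 carries H8. In the aldehyde, C4 carries one hydrogen and is double-bonded to O5, and a methylene group stands between C4 and the methoxy oxygen. H6 passes from C6 to C4, and H8 passes from O8 to O5. H6-C6 and O8-H8 break; H6-C4 and H8-O5 form. C6-O8 rises to a double bond, which makes C6 the aldehyde carbon of butanal, bearing one hydrogen and the propyl chain. C4-O5 drops to a single bond, which makes C4 a methylene carbon in methoxyethanol, and O5 with H8 is the hydroxyl group of that product.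

Barriers are told in electronic energy, at B3LYP-D3(BJ)/def2-SVP; each barrier stands above the separated molecules; no structure was relaxed in a solvent model: each such model acts on the gas-phase geometries as they are.

This step's barrier stands at 16.8 kcal/mol in the gas phase and at 18.4 kcal/mol in a conductor-like polarizable continuum model of toluene: a change of +1.6 kcal/mol.

Among the steps counted for the class, 249 in all, the shifts centre on a median of +1.4 kcal/mol, with eight of ten inside +1.0 kcal/mol to +1.7 kcal/mol; this step is one of the counted; it lies within that span.

Where a further step of this class comes in, add 1.4 kcal/mol to its barrier in the gas phase to estimate the one in the conductor-like model of toluene; that estimate has a margin of 0.4 kcal/mol, the farthest that the span runs from its median; that margin is on the change of medium alone.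

Worked through for this step, 16.8 kcal/mol plus 1.4 kcal/mol equals 18.2 kcal/mol; the barrier computed in the conductor-like model of toluene is 18.4 kcal/mol, and that leaves 0.2 kcal/mol, inside the margin; had nothing been added, 1.6 kcal/mol would lie between the two. B3LYP-D3(BJ)/def2-SVP puts this step's gas-phase barrier too low: on the same geometries ωB97M-V/def2-TZVP gives 25.0 kcal/mol.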